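In `CCC(=O)c1cccc(-[n:4]2[n:2][c:7](C)[o:3][c:1]2=O)c1>>CCC(=O)c1cccc([N-:4][N+:2]#[C:7]C)c1.O=[C:1]=[O:3]` the bonds that have to be broken are C7-O3 and N4-C1. As drawn, from left to right, this step is a loss of carbon dioxide from a 1,3,4-oxadiazol-2(3H)-one to a nitrile imine. The reactant is a single molecule built on a benzene ring with two substituents in a meta relationship. One substituent is a propanoyl group, a ketone. The other is a five-membered heterocycle with three heteroatoms, attached through N4. Around this ring, N4 carries the benzene ring and is bonded to N2 and C1. N2 is joined to C7 by a double bond. C7 bears a methyl group and is bonded to O3. O3 is bonded to C1, which carries the exocyclic carbonyl oxygen and closes the ring at N4. The two bonds to be broken share no atom, and breaking both divides the ring into two fragments. One fragment holds C1, O3 and the exocyclic oxygen, and the other holds N4, N2 and C7. Every bond of the propanoyl group stays as drawn. The first fragment leaves as carbon dioxide, in which C1-O3 rises to a double bond. In the second product, C7-N2 rises to a triple bond. N2 there bears a formal positive charge, N4 bears a formal negative charge and the benzene ring, and C7 keeps the methyl group. Electronic energies in the gas phase, barriers from the reactant at its lowest located minimum; both levels on geometries from B3LYP-D3(BJ)/def2-SVP. This step's barrier reads 58.4 kcal/mol at M06-2X/def2-TZVP and 59.1 kcal/mol at ωB97M-V/def2-TZVP, a move by +0.7 kcal/mol. In its class, 54 steps computed alike, the same change comes to +0.7 kcal/mol in the median and to between +0.5 kcal/mol and +1.4 kcal/mol in eight of ten: this step lies inside that span. What to allow for on a next step of this class computed alike: 0.7 kcal/mol around the barrier at M06-2X/def2-TZVP with the class's median added, as in eight of ten or more of these steps. For this step too the sum came within the allowance: 59.1 kcal/mol, 0.0 kcal/mol from its barrier at ωB97M-V/def2-TZVP; taken as it is, the barrier at M06-2X/def2-TZVP misses that at ωB97M-V/def2-TZVP by 0.7 kcal/mol; this step is itself among the 54 steps counted.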